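Bonds to make and break, read off `N#C[C:9]([C:1]1=[C:5]([CH3:8])CCC1)=[O:3]>>N#C/[C:9](=[C:1]1\CCC[C:5]1=[CH2:8])[OH:3]`: H8-O3 forms and H8-C8 breaks. As drawn, from left to right, this step is a [1,5] sigmatropic shift of hydrogen from a methyl group, cis to the carbonyl group, to the oxygen of an enone or enal, giving a dienol. The reactant `[CH3:8][C:5]1=[C:1]([C:9](=[O:3])C#N)CCC1` is a five-membered carbon ring with one double bond in it. That double bond is C1-C5, and the other three ring atoms are methylene carbons. C1 carries the carbonyl carbon C9, which is double-bonded to O3 and also bears the cyano group. C5 carries the methyl group, whose carbon is C8, and H8 is one of the three hydrogens on C8. Along the chain O3, C9, C1, C5, C8 the bonds run double, single, double, single. The product `[CH2:8]=[C:5]1CCC/[C:1]1=[C:9](/[OH:3])C#N` has no double bond inside its five-membered ring, and two double bonds leave the ring from neighbouring ring atoms. C8-C5 rises to a double bond, and C8 becomes a methylene end with two hydrogens on it. C1-C9 rises to a double bond as well. C5-C1 drops to a single bond. C9-O3 drops to a single bond, and O3, now bonded to the former H8, is a hydroxyl oxygen on C9. The two levels differ in how the energy is computed, not in the structures: the geometries are those of B3LYP-D3(BJ)/def2-SVP; the comparison is of electronic energies in the gas phase; reaction energies are differences between the reactant and the product, each at its lowest located minimum. At M06-2X/def2-TZVP this step's reaction energy is 6.8 kcal/mol; at ωB97M-V/def2-TZVP it is 9.3 kcal/mol; the shift is +2.5 kcal/mol. In this class, with 225 steps counted, the median shift is +1.8 kcal/mol, with eight of ten between +1.5 kcal/mol and +2.3 kcal/mol; among those counted, this step lies over that span. For a further step of this class, the reaction energy at ωB97M-V/def2-TZVP is estimated as the one at M06-2X/def2-TZVP plus 1.8 kcal/mol, usually to within 0.5 kcal/mol (how far that span reaches from its median); the margin is on the shift between the two levels alone, not on how accurate either level is. Worked on this step, 6.8 kcal/mol plus 1.8 kcal/mol makes 8.6 kcal/mol; the value computed at ωB97M-V/def2-TZVP is 9.3 kcal/mol, a gap of 0.7 kcal/mol, outside the margin; taken over unchanged, the value at M06-2X/def2-TZVP would lie 2.5 kcal/mol from the one at ωB97M-V/def2-TZVP.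

How often such an estimate holds was counted on some computed cases of the class; for further cases it may hold less often.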